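Which bonds have to be made and broken in `[CH:3]#[N+:9][CH2-:2].NC(=O)[CH:1]=[CH2:6]>>NC(=O)[C@H:1]1[CH2:2][N:9]=[CH:3][CH2:6]1`, and what barrier does the calculation give for this step within its class? The step drawn here, read from left to right, is a 1,3-dipolar cycloaddition of a nitrile ylide to an alkene.

Two carbon-carbon bonds have to be made: C3-C6 forms and C2-C1 forms. The double bond C6-C1 drops to a single bond. No bond is broken and no atom is lost: every heavy atom of both molecules stands in the product.

The ylide `[CH:3]#[N+:9][CH2-:2]` is an open chain of three heavy atoms. At one end lies C3, which bears one hydrogen and is triply bonded to the central nitrogen N9. N9 carries a formal positive charge and is singly bonded to the other end, C2, a methylene carbon with a formal negative charge. The two carbon ends of this chain are the atoms that take up the new bonds.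

The alkene `[CH2:6]=[CH:1]C(N)=O` offers the other two atoms: C1, which bears one hydrogen and a primary amide group, attached through the carbonyl carbon, and C6, a terminal methylene carbon. The labels give the pairing: the hydrogen-bearing end C3 meets the terminal carbon C6, and the methylene end C2 meets the amide-bearing carbon C1.

The product `NC(=O)[C@@H:1]1[CH2:6][CH:3]=[N:9][CH2:2]1` has a new ring of five atoms, closed by these two bonds: C1, C2, N9, C3 and C6. The formal charges of the ylide are gone, N9 is neutral, and the ring holds one carbon-nitrogen double bond at N9. C1 now bears the amide group, a hydrogen and two ring bonds, and it is drawn as a stereocentre.

On geometries from B3LYP-D3(BJ)/def2-SVP throughout: electronic energies in the gas phase, with barriers from the complex of the two partners. At B3LYP-D3(BJ)/def2-SVP the saddle point lies 1.4 kcal/mol below the separated molecules and above the complex to which they first bind, 5.7 kcal/mol below them: the barriers here count from that complex. One caution: in a basis of this size each partner borrows the other's basis functions once the two are close, which lowers the complex and the transition state by a few kcal/mol against the separated molecules (basis-set superposition). At B3LYP-D3(BJ)/def2-SVP this step's barrier is 4.3 kcal/mol, at ωB97M-V/def2-TZVP 4.9 kcal/mol: a move by +0.6 kcal/mol. Eight of ten of the 193 steps of its class computed alike show a move between +0.5 kcal/mol and +1.9 kcal/mol, with a median of +1.3 kcal/mol: this step lies inside that span. For a next step of this class computed alike: add the class's median to the barrier at B3LYP-D3(BJ)/def2-SVP and allow for 0.8 kcal/mol: in eight of ten or more of these steps the sum lay that near the barrier at ωB97M-V/def2-TZVP. For this step the sum is 5.6 kcal/mol and the barrier at ωB97M-V/def2-TZVP 4.9 kcal/mol: 0.7 kcal/mol apart, within the allowance; without the median added the miss is 0.6 kcal/mol; this step is itself among the 193 steps counted.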